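As drawn, the reactant `C/[CH:9]=[CH:7]/[CH2:5][CH2:8]/[CH:1]=[CH:3]/C(N)=O` is an open chain with two double bonds, C9-C7 and C1-C3, joined through the two methylene carbons C5 and C8. A methyl group sits on C9 at one end of the reacting chain, and a primary amide group sits on C3 at the other end. In the product `C[C@@H:9]([CH:7]=[CH2:5])[C@H:3](C(N)=O)[CH:1]=[CH2:8]` these two substituted carbons are joined to each other, and C5 and C8 have become the ends of two vinyl groups. The whole step is `C/[CH:9]=[CH:7]/[CH2:5][CH2:8]/[CH:1]=[CH:3]/C(N)=O>>C[C@@H:9]([CH:7]=[CH2:5])[C@H:3](C(N)=O)[CH:1]=[CH2:8]`. One bond forms, C9-C3, and one bond breaks, C5-C8. C9-C7 drops to a single bond, and so does C1-C3. C7-C5 rises to a double bond, and so does C8-C1. At the transition state the reacting atoms form a ring of six atoms, and the shape treated is the boat, with the amide carbonyl group s-trans to the reacting C1-C3 double bond.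

What would one expect from the structures alone? The forecaster reasoned that six atoms in a cyclic array should exchange their bonds in a single stage through one transition state, with no intermediate. It reasoned that the product loses the conjugation of the amide group and carries less substituted double bonds, so that the step should be roughly thermoneutral or slightly uphill. The forecaster concluded that the transition state should therefore be central, and that bond breaking and bond making would run together. For the barrier, the forecaster argued that a boat shape should cost more than a chair. It thought that the pairing of the methyl and amide groups across the forming bond might take a little off that cost.

Before the path is followed, two conventions are needed. For the energies, the level is B3LYP-D3(BJ)/def2-SVP in the gas phase and the energies are given in electronic energy, unless something else is named; a barrier is counted from the minimum at the reactant end of the path. For the bonds, bond orders are Wiberg bond orders in the IAO basis.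

The place to begin is the reactant end of the path, with attention to the two methylene carbons and to the distance between the two substituted ends: at 4% of the stretch of the path in which the bonds change the electronic energy at B3LYP-D3(BJ)/def2-SVP in the gas phase is 16.4 kcal/mol above the minimum at the reactant end of the path, with C9-C3 at 2.69 Å (bond order 0.03), C5-C8 at 1.72 Å (0.88). The next thing to look at is the top of the profile, where the same two contacts can be set side by side: at 49% of that stretch the energy is 37.5 kcal/mol, with C9-C3 at 2.31 Å (bond order 0.34), C5-C8 at 2.37 Å (0.30).

Where along the path does this top lie? The blind forecast that the transition state would be central holds: judged by how far the bond changes have come, the transition state is central. As to the course of the bond changes, the forecast that the path would run in one stage holds: along the path the bonds change in one stage. The remaining question of mechanism is whether C9-C3 and C5-C8 keep pace with each other, and here the result is plain: the forecast that the two bonds would change together along the path does not hold: along the path C9-C3 lags behind C5-C8.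

The height of the climb is the last matter. The path itself has a barrier in electronic energy above the minimum at the reactant end of the path at B3LYP-D3(BJ)/def2-SVP in the gas phase that comes to 37.5 kcal/mol. A single-point evaluation on the same geometries yields a barrier in electronic energy above the minimum at the reactant end of the path at ωB97M-V/def2-TZVP//B3LYP-D3(BJ)/def2-SVP in the gas phase that comes to 45.8 kcal/mol. Concerning the value at the level of the geometry, the blind forecast of 38.0 kcal/mol for the barrier in electronic energy above the minimum at the reactant end of the path at B3LYP-D3(BJ)/def2-SVP in the gas phase came out 0.5 kcal/mol too high, which counts as a hit.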